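How high does the barrier stand when an aromatic ring has to swing past its neighbour? Take that question to the drawings, and keep the atom labels in view as you read. In each the step is a rotation about the bond that joins two aromatic rings, through the flat form. I have set these molecules side by side for that turn alone, and for each I note what sits on the axis and beside it before coming to the path. A neural network potential named OrbMol v2 produced both geometries and energies.

Start with `FC(F)(F)[c:9]1[c:6]([cH:7]ccc1)-[n:2]1[cH:4]cn[c:5]1[C:1](Nc1ccc(S(N2CCCC2)(=O)=O)cc1)=[O:3]`, case A. An imidazole ring joins a benzene ring through N2-C6. The amide at C1 leads out to a further benzene ring, which ends in a sulfonyl group, and the sulfur of that group carries both its oxygens and the nitrogen of a pyrrolidine ring. Next to the axis of case A, C9 bears a trifluoromethyl group, C7 bears a hydrogen, C5 bears an acyl carbon and C4 bears a hydrogen. In the flat form of case A C5 lines up with C7, and C4 with C9. The twist of one ring against the other of case A is about 90° in the form it leaves, 6° at the saddle point and about 90° in the form it reaches. The group joined through C1-C5 of case A turns as well. On the edge where C5 of case A faces C7, the closest contact at the saddle point is O3···H7 at 1.92 Å.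

Next comes `[c:11]1(-[c:14]2[c:18](c(Cl)cn[cH:15]2)[N:12]2CCC3(C(NCC3)=O)CC2)[c:16]([CH:17]=O)sc[cH:13]1`, case B. Here a thiophene ring joins a pyridine ring through C11-C14. H17 belongs to an aldehyde on the thiophene, and a chlorine sits on the pyridine beside C18. N12 belongs to a piperidine ring that shares a spiro carbon with a lactam, and the carbonyl carbon of that lactam is bonded to the spiro carbon. Next to the axis of case B, C13 bears a hydrogen, C16 bears an acyl carbon, C15 bears a hydrogen and C18 bears a nitrogen substituent. Going through the plane brings C16 of case B past C15 and C13 past C18. The twist of one ring against the other of case B reads 7° in the transition state, against about 70° in the form it leaves and about 65° in the form it reaches. The group joined through C18-N12 of case B turns as well. Where C16 of case B passes C15, the nearest approach is H17···H15 at 1.72 Å.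

Last comes `FC(F)(F)[c:21]1ccc([cH:20][c:25]1-[c:26]1[c:24](cc(-c2ccnc(N)n2)[nH:23]1)C(=[O:22])N)Cl`, case C. A pyrrole ring joins a benzene ring through C26-C25. The pyrrole also carries a pyrimidine ring beside N23, with an amino group between the ring nitrogens of the pyrimidine, and O22 belongs to a primary amide. A chlorine sits on the benzene ring beside C20. Next to the axis of case C, C24 bears an acyl carbon, N23 bears a hydrogen, C21 bears a trifluoromethyl group and C20 bears a hydrogen. Going through the plane brings C24 of case C past C20 and N23 past C21. The angle between the two ring planes of case C moves from about 60° through 2° at the saddle to about 55°. Where C24 of case C passes C20, O22···H20 closes to 2.06 Å at the transition state.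

How do these barriers rank? Counting starts at the first minimum, with gas-phase electronic energy. The paths cross a saddle point 20.0 kcal/mol above the start for case A, and they meet a barrier of 14.6 kcal/mol for case B. The last path tops out at a saddle point 7.7 kcal/mol above the start for case C. One starting conformer of each molecule was followed. End minus start of case A comes to 0.2 kcal/mol, and the two count as level. From the lowest barrier to the highest the order is case C, case B, case A. The end of case B lies at 0.1 kcal/mol against the start, which counts as level. These molecules differ in more than the groups beside the axis. The end of case C lies at 0.2 kcal/mol against the start, which counts as level. The potential aims to copy ωB97M-V in def2-TZVPD. Read these values with the drawings beside you. Each molecule has a single located transition state here, and more may exist.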